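Look at what is drawn before asking for any number: `CS/[CH:9]=[CH:7]/[CH:2]=[CH2:4].CO/[CH:1]=[CH:6]/C=O>>CO[C@H:1]1[CH2:4][CH:2]=[CH:7][C@H:9](SC)[C@@H:6]1C=O`. One molecule is a chain of four carbons, C9, C7, C2 and C4, with a methylthio group on C9 and a methylene end at C4. The other has the double bond C1-C6, with a methoxy group on C1 and a formyl group on C6. The new bonds C4-C1 and C9-C6 join the two molecules, so the product holds a ring of six carbons. C2-C7 rises to a double bond. C4-C2, C7-C9 and C1-C6 each drop to a single bond.

As drawn, from left to right, this step is a Diels-Alder reaction.

At the saddle point the reacting atoms form a ring, and the shape is endo. That saddle point and the minima on both sides were optimised at B3LYP-D3(BJ)/def2-SVP; each other level named below is a single point on those structures. Two things have to be known. What does a change of level do to the barrier of this one saddle point? And what is the barrier at each level?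

Energies are given in electronic energy at B3LYP-D3(BJ)/def2-SVP in the gas phase and a barrier is counted from the separated molecules, unless something else is named.

The first single point keeps the basis set of the optimisation. What shift does it bring? Set against B3LYP-D3(BJ)/def2-SVP, B3LYP/def2-SVP//B3LYP-D3(BJ)/def2-SVP raises the barrier, counted from the separated molecules, by 11.9 kcal/mol; both barriers are in electronic energy in the gas phase. The second has another functional and another basis set. What happens there? Set against B3LYP-D3(BJ)/def2-SVP, ωB97X-D/6-311+G(d,p)//B3LYP-D3(BJ)/def2-SVP raises the barrier, counted from the separated molecules, by 5.9 kcal/mol; both barriers are in electronic energy in the gas phase.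

A shift still leaves open where the barrier itself stands. The starting figure is a 13.5 kcal/mol barrier in electronic energy above the separated molecules at B3LYP-D3(BJ)/def2-SVP in the gas phase. The first single point yields a 25.4 kcal/mol barrier in electronic energy above the separated molecules at B3LYP/def2-SVP//B3LYP-D3(BJ)/def2-SVP in the gas phase. The second yields a 19.4 kcal/mol barrier in electronic energy above the separated molecules at ωB97X-D/6-311+G(d,p)//B3LYP-D3(BJ)/def2-SVP in the gas phase.

What remains to be asked is the energy of the whole step. The optimisation's own level brings a reaction energy that comes to -33.6 kcal/mol in electronic energy between the separate, relaxed molecules of the two sides at B3LYP-D3(BJ)/def2-SVP in the gas phase. The first single point brings a reaction energy that comes to -22.7 kcal/mol in electronic energy between the separate, relaxed molecules of the two sides at B3LYP/def2-SVP//B3LYP-D3(BJ)/def2-SVP in the gas phase. The second brings a reaction energy that comes to -36.1 kcal/mol in electronic energy between the separate, relaxed molecules of the two sides at ωB97X-D/6-311+G(d,p)//B3LYP-D3(BJ)/def2-SVP in the gas phase.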